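What barrier does the step `C=[CH:8]C.[H]/N=[CH:5]\[N:4](N)N>>[H]/N=[CH:5]\[C:8](=C)C.N[NH:4]N` have in two kinds of calculation on one set of geometries, where does it stand among its class, and what carries over to a next step of that class? The bonds C8-C5 and H8-N4 have to form, and the bonds C8-H8 and N4-C5 have to break. The steps of one class all share one pattern of changing bonds between the same elements; in this step a carbon-carbon bond forms, a hydrogen-nitrogen bond forms, a carbon-hydrogen bond breaks and a carbon-nitrogen bond breaks; the members are steps that start from two molecules, taken from a public data set and computed anew. For the class it counts which bonds change and which of them share an atom, nothing else in the molecules; no member has more than 10 non-hydrogen atoms. One molecule is propene, `C=[CH:8]C`: C8 is its central carbon, joined by a double bond to a methylene end and by a single bond to a methyl group, and it carries H8. The other molecule, `[H]/N=[CH:5]\[N:4](N)N`, is an imine: C5 carries one hydrogen, a double bond to a nitrogen that bears hydrogen, and a single bond to N4. Beyond C5, N4 bears two amino groups. Both molecules are neutral as drawn. The reacting atoms are C8, H8, N4 and C5, and at the saddle point they form a ring of four atoms. One product, `[H]/N=[CH:5]\[C:8](=C)C`, has the new bond C8-C5: C5 now bears C8 in place of N4, and C8 bears C5 in place of H8. The other product, `N[NH:4]N`, has N4 bearing the former H8 in place of C5, between its two amino groups. Gas phase, electronic energies, barriers from the separated molecules; the geometries come from B3LYP-D3(BJ)/def2-SVP. At M06-2X/def2-TZVP this step's barrier is 79.9 kcal/mol, at ωB97M-V/def2-TZVP 79.8 kcal/mol: a move by -0.1 kcal/mol. Of its class 130 steps are computed alike: for them that move has a median of 0.0 kcal/mol, and eight of ten lie between -0.9 kcal/mol and +0.5 kcal/mol: this step lies inside that span. A small median move, 0.0 kcal/mol: the allowance is what to mind; what carries over to a next step computed alike is the barrier at M06-2X/def2-TZVP plus the class's median, with an allowance of 0.9 kcal/mol, as an estimate of the barrier at ωB97M-V/def2-TZVP: of the steps counted, eight of ten or more bear that out. If nothing is added, this step's barrier at M06-2X/def2-TZVP is 0.1 kcal/mol off the one at ωB97M-V/def2-TZVP; with the median added the sum reads 79.9 kcal/mol and misses by 0.1 kcal/mol: within the allowance. This step belongs to the 130 steps counted.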